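The ring of four reacting atoms at the saddle point belongs to the step `[H]/N=C/[NH:3][CH:1]=O>>[H][H].[H]/N=C/[N:3]=[C:1]=O`. The bonds that change in this step: a hydrogen-hydrogen bond forms, a carbon-hydrogen bond breaks, a hydrogen-nitrogen bond breaks and a carbon-nitrogen single bond becomes a double bond; the members of its class, steps that start from one molecule, drawn from two public data sets and recomputed here, share this pattern. In the steps of one class the same bonds change and the same ones share an atom; the members have at most 8 non-hydrogen atoms.

The reactant, `[H]/N=C/[NH:3][CH:1]=O`, is an open chain of five non-hydrogen atoms. At one end stands an imine nitrogen with its own hydrogen, double-bonded to a carbon that also carries a hydrogen. That carbon is joined by a single bond to N3. N3 holds three single bonds: to the imine carbon, to C1 and to H3. C1 is a formyl carbon, with a double bond to the oxygen at the far end of the chain, a single bond to N3 and a single bond to H1. H3 and H1 stand on neighbouring atoms, and the bond between those two atoms is N3-C1. Every atom is drawn without a formal charge. In the step, N3-H3 breaks and C1-H1 breaks. H3-H1 forms, and that new bond is the whole of the small product, `[H][H]`. One molecule gives two. N3-C1 rises to a double bond in the other product, `[H]/N=C/[N:3]=[C:1]=O`, where C1 now bears two double bonds, one to N3 and one to oxygen, and no hydrogen. N3 now bears no hydrogen. This end of the molecule is an isocyanate.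

In this class one molecule passes through the saddle point; level, geometries and harmonic frequencies: B3LYP-D3(BJ)/def2-SVP; an ideal gas, 298.15 K, 1 atm; barriers count from the minimum at the reactant end of the path. The Gibbs free energy of activation is the electronic barrier plus the changes in zero-point energy and thermal enthalpy, plus the entropy term, which is minus the temperature times the change in entropy. In electronic energy the barrier is 86.7 kcal/mol, in free energy 79.6 kcal/mol: this step's correction comes to -7.1 kcal/mol. A lone molecule gives up neither its translation nor much of its rotation on the way up, so the entropy term stays small: -0.4 kcal/mol. 50 steps counted for the class: a median correction of -7.0 kcal/mol, four in five between -8.6 kcal/mol and -6.2 kcal/mol; this step's correction lies inside that range. The rule to carry over: electronic barrier less 7.0 kcal/mol gives the barrier in free energy, within 1.6 kcal/mol for at least four in five counted steps. What the median correction gives here, 79.7 kcal/mol, misses the computed 79.6 kcal/mol by 0.1 kcal/mol: inside the margin.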